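The drawing to work from is `CC[C:2](=O)[O:1]/[C:5](C)=[N:3]/C(OC)OC>>CC[C:2](=O)[N:3](C(OC)OC)[C:5](C)=[O:1]`. The step drawn here, read from left to right, is a Mumm rearrangement.

The reactant is one open-chain molecule, and its reacting atoms can all be read off the drawing. C2 is a carbonyl carbon carrying an ethyl group, and its single bond runs to O1. O1 links it to C5, which carries a methyl group and a double bond to N3. N3 carries one substituent, a dimethoxymethyl group: a single carbon with a hydrogen and two methoxy groups on it. N3 has no bond to C2 in this structure; the two are joined through the chain C2, O1, C5, N3. N3-C2 forms. O1-C2 breaks. C5-O1 rises to a double bond, and C5-N3 drops to a single bond. The product is an imide: N3 now bears three carbons, namely the propanoyl carbon C2, the acetyl carbon C5 and the dimethoxymethyl carbon. O1 is now the carbonyl oxygen on C5.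

The two barriers are taken from the reactant at its lowest located minimum; one level serves throughout, B3LYP-D3(BJ)/def2-SVP in the gas phase, for geometries and harmonic frequencies too; in this class one molecule passes through the saddle point. A barrier with zero-point energy is the electronic barrier plus the change in the energy that vibrations retain at absolute zero. This step's barrier goes from 14.3 kcal/mol in electronic energy to 13.8 kcal/mol with zero-point energy: by -0.5 kcal/mol. -0.8 kcal/mol is the median correction over 155 of the class's steps, and -1.1 kcal/mol to -0.6 kcal/mol holds four in five of them; the step told here lies over that range. A margin of 0.3 kcal/mol around the electronic barrier less 0.8 kcal/mol took in at least four in five of these steps: keep it for a further step. What the median correction gives here, 13.5 kcal/mol, misses the computed 13.8 kcal/mol by 0.3 kcal/mol: inside the margin; the margin is the longer of that range's two sides from the median, so a step beyond the end nearer the median can still lie inside it.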